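In `Br[C:4]#[N+:8][O-:2].CC(C)(C)[C:3](c1ncco1)=[S:7]>>CC(C)(C)[C@@:3]1(c2ncco2)[O:2][N:8]=[C:4](Br)[S:7]1` two bonds have to be made, C4-S7 and O2-C3, and no bond is drawn as breaking. In the drawing, C4-N8 drops to a double bond from a triple bond, and S7-C3 drops to a single bond from a double bond. O2-N8 is drawn single on both sides of the arrow.

The reactant `Br[C:4]#[N+:8][O-:2]` carries bromine on C4, and C4 is triply bonded to N8, which bears a formal positive charge; O2, bonded to N8, bears the formal negative charge. The atoms C4, N8 and O2 thus form a chain with carbon at one end and oxygen at the other. The reactant `CC(C)(C)[C:3](c1ncco1)=[S:7]` has its reacting atoms in the thiocarbonyl group: C3 is doubly bonded to S7, and it also carries a tert-butyl group and a five-membered ring with one nitrogen and one oxygen. Each end of the chain is bonded in the product to one end of that double bond: C4 to S7, O2 to C3.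

The product `CC(C)(C)[C@@:3]1(c2ncco2)[O:2][N:8]=[C:4](Br)[S:7]1` holds a second five-membered ring. Going round it from C3, one passes O2, N8, C4 and S7 and returns to C3. Bromine stays on C4, and the tert-butyl group and the heterocycle stay on C3. Both formal charges are absent from the drawn product.

The step drawn here, read from left to right, is a 1,3-dipolar cycloaddition of a nitrile oxide to a thiocarbonyl group.

The drawing fixes which atoms are joined; it leaves open how high the path climbs and how the changes are spaced along it. Unless something else is named, an energy here is an electronic energy at B3LYP-D3(BJ)/def2-SVP in the gas phase, and a barrier is counted from the complex of the two partners. Bond orders are Wiberg bond orders in the IAO basis.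

Where on the path does the transition state lie? The transition state comes at 24% of the stretch of the path in which the bonds change. How far have the bond changes come there? Judged by how far the bond changes have come at the transition state, 20% on average (under 40% early, over 60% late), the transition state is early; the per cent of the stretch says where it lies on the way, which is another measure. How high is it? The climb comes out as a barrier in electronic energy above the complex of the two partners at B3LYP-D3(BJ)/def2-SVP in the gas phase that comes to 5.7 kcal/mol. Beside it stands a barrier in electronic energy above the complex of the two partners at ωB97M-V/def2-TZVP//B3LYP-D3(BJ)/def2-SVP in the gas phase that comes to 8.1 kcal/mol.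

The atoms to look at are the pairs C4 with S7 and O2 with C3. At 25% of the stretch of the path in which the bonds change the electronic energy at B3LYP-D3(BJ)/def2-SVP in the gas phase is 5.6 kcal/mol above the complex of the two partners, with C4-S7 at 2.42 Å (bond order 0.28), O2-C3 at 2.59 Å (0.14). Both of these pairs belong to the new ring.

Do C4-S7 and O2-C3 change together, or one after the other? Along the path O2-C3 lags behind C4-S7. C4-S7 reaches half of its change at 40% of the stretch of the path in which the bonds change, and O2-C3 reaches half of its change at 64% of that stretch. Along the path the bonds change in one stage.

Then the pair O2 and C3 comes back into view, with C4 and S7 beside it. At 74% of the stretch of the path in which the bonds change the electronic energy at B3LYP-D3(BJ)/def2-SVP in the gas phase is 12.8 kcal/mol below the complex of the two partners, with C4-S7 at 1.87 Å (bond order 0.91), O2-C3 at 1.97 Å (0.56). The point at 74% of that stretch is not the path's end: its energy stands 22.1 kcal/mol above the minimum at the product end of the path. The calculation gives a reaction energy in electronic energy between the minima at the two ends of the path at B3LYP-D3(BJ)/def2-SVP in the gas phase that comes to -34.9 kcal/mol. For steps of this kind the more reliable ωB97M-V/def2-TZVP puts the reaction energy about 10 kcal/mol lower than B3LYP-D3(BJ)/def2-SVP does, which would make it about -45 kcal/mol for this step.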